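`FC(F)[C:1]#[N+:5][S-:7].CC[C:8](C1CC1)=[O:6]`

A difluoromethyl group sits on C1, the nitrile carbon of one partner, and an ethyl and a cyclopropyl group sit on C8, the carbonyl carbon of the other: `FC(F)[C:1]#[N+:5][S-:7].CC[C:8](C1CC1)=[O:6]>>CC[C@@:8]1(C2CC2)[C:1](C(F)F)=[N:5][S:7][O:6]1`. As drawn, from left to right, this step is a 1,3-dipolar cycloaddition of a nitrile sulfide to a carbonyl group. This way round is one of two ways in which these two partners could add; calculation alone does not settle which way such partners take in an experiment. In the nitrile sulfide, C1 is triply bonded to N5 and N5 is joined to S7, with the formal positive charge on N5 and the formal negative charge on S7. The other partner is a ketone, with a double bond between C8 and O6. Two bonds form: C1-C8 joins the two carbons, and S7-O6 joins the sulfur of the nitrile sulfide to the ketone oxygen. C8-O6 drops to a single bond, and C1-N5, drawn triple in the reactant, is drawn double in the product. The new ring has five members: C1, N5, S7, O6 and C8. C8 now bears the ethyl group, the cyclopropyl group, O6 and C1, and it is a stereocentre. C1 bears the difluoromethyl group, C8 and its double bond to N5. S7 is bonded to N5 and O6, and the formal charges are gone. Electronic energies in the gas phase, barriers from the separated molecules; both levels on geometries from B3LYP-D3(BJ)/def2-SVP. At M06-2X/def2-TZVP this step's barrier is 21.2 kcal/mol, at ωB97M-V/def2-TZVP 18.5 kcal/mol: a move by -2.7 kcal/mol. Eight of ten of the 52 steps of its class computed alike show a move between -2.4 kcal/mol and -1.4 kcal/mol, with a median of -1.9 kcal/mol: this step lies under the lower end of that span. A next step of this class computed alike: its barrier at M06-2X/def2-TZVP plus the class's median, give or take 0.5 kcal/mol, is what to expect at ωB97M-V/def2-TZVP: it held in eight of ten or more of these steps. Before anything is added, this step's two barriers stand 2.7 kcal/mol apart; with the median added the sum reads 19.3 kcal/mol and misses by 0.8 kcal/mol: outside the allowance. This step does not belong to the 52 steps counted.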